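The step starts from one open-chain molecule in which a methylene carbon stands between a carbon bearing two nitrogen groups and an azo group that ends in a methyl group: `[H]/N=[C:3](/N)[CH2:5]/[N:7]=[N:2]/C>>[H]/N=[C:3](/N)[N:2](C)[N:7]=[CH2:5]`. In this step a carbon-nitrogen bond forms, a carbon-carbon bond breaks, a carbon-nitrogen single bond becomes a double bond and a nitrogen-nitrogen double bond becomes a single bond; the steps of its class, steps that start from one molecule, taken from a public data set and computed anew, all share this pattern of bonds between the same elements. The class takes in which changing bonds share an atom and leaves out all else in a structure; in size the members go up to 10 non-hydrogen atoms. The reactant is an amidine whose central carbon, C3, holds an imino group with its hydrogen, an amino group and the methylene carbon C5. C5 bears two hydrogens and links C3 to N7. Apart from C5, N7 is bonded only to N2, and N2 bears the methyl group. The reacting atoms lie in one chain that runs from C3 through C5 and N7 to N2. C3-N2 forms, joining the two ends of this chain, and C5-C3 breaks, detaching the methylene carbon from the amidine carbon. C5-N7 rises to a double bond and N7-N2 drops to a single bond. At the saddle point the reacting atoms form a ring of four atoms. In the product C3 bears N2 in place of C5, N2 bears the methyl group, C3 and N7, and C5 is a terminal methylene carbon doubly bonded to N7. In this class one molecule passes through the saddle point; its barriers here are measured from the minimum at the reactant end of the path, at B3LYP-D3(BJ)/def2-SVP, gas phase, on that level's own geometries and harmonic frequencies. The energy that vibrations keep at absolute zero, the zero-point energy, differs between starting point and saddle point: that difference is added to the electronic barrier. This step has an electronic barrier of 68.7 kcal/mol; with zero-point energy it stands at 65.2 kcal/mol: a correction of -3.5 kcal/mol. Four in five of 31 counted steps of the class show a correction from -2.9 kcal/mol to -1.4 kcal/mol, median -2.1 kcal/mol; this step's correction lies under that range. On a further step of the class take 2.1 kcal/mol off the electronic barrier and keep a margin of 0.8 kcal/mol: that held in at least four of five counted steps. Here: 68.7 kcal/mol less 2.1 kcal/mol leaves 66.6 kcal/mol, against 65.2 kcal/mol computed: 1.4 kcal/mol apart, outside the margin. This step's electronic barrier is better taken from ωB97M-V/def2-TZVP, which on the same geometries gives 76.6 kcal/mol.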